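The forecaster could see the structures and which bonds change. It could also see the level and the medium. It could see no number. So I write the step down and read it as it did: `c1cc2ccccc2cc1/C=C/C(c1occ[c:8]1[O-:3])=O.c1(ccc(F)cc1)[CH2:7][Br:9]>>c1cccc2c1ccc(/C=C/C(=O)c1occ[c:8]1[O:3][CH2:7]c1ccc(F)cc1)c2.[Br-:9]`. As drawn, the step is an SN2 attack on an alkyl halide by an aryloxide. The substrate carries O3, which bears the negative charge. The fluorobenzyl bromide carries C7, and C7 bears Br9. O3-C7 forms. C7-Br9 breaks. Bromide stands alone on the right.

Now I follow the forecaster's reasoning. The forecaster reasoned that O3 was a weak nucleophile for an oxyanion. It thought the charge would spread into the carbonyl and, mistakenly, along the conjugated arm beyond it, which is only cross-conjugated with the oxyanion and cannot take the charge by resonance. The forecaster argued that this spreading should raise the barrier since part of it would have to be surrendered at the saddle point. It also expected contacts between the two partners to add to the climb. The forecaster judged C7 a good centre for substitution and bromide an excellent leaving group. From these factors the forecaster inferred one figure for the barrier. It pictured a stretched C7-Br9 and a forming O3-C7 in the transition structure. The forecaster inferred one figure for each of those two lengths.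

I turn to the calculation. Behind both geometries and energies stands the neural network potential OrbMol v2. Barriers count from the partners' complex, in gas-phase free energy (low modes after Grimme, 1 atm and 298 K), where nothing else is named.

How high is the climb? The calculation arrives at a barrier that comes to 15.6 kcal/mol. The blind forecast of 16.0 kcal/mol for the barrier proved 0.4 kcal/mol too high. The path was followed from a single starting conformer.

Next I look at the saddle point itself. Bond orders (Wiberg) and charges come from GFN2-xTB. The optimised structure shows O3-C7-Br9 at 165° in the transition structure. I note a bond order of 0.30 for O3-C7 at the saddle point, and beside it a bond order of 0.45 for C7-Br9. The bond from C8 to O3 gets its own line, with a bond order of 1.32 for C8-O3.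

What about charge? The substrate has given up charge at the saddle point, and the fluorobenzyl bromide has taken up charge at the transition state.

Now the distances, one bond at a time. I take O3-C7 and write down an O3-C7 distance of 2.03 Å in the transition structure. The forecast of 2.02 Å for O3-C7 was 0.01 Å too short. The finished bond shows an O3-C7 length of 1.44 Å at the path's end.

That leaves the bond to bromine. For C7-Br9 I begin with a C7-Br9 distance of 1.98 Å at the path's start. Opposite it I set a C7-Br9 distance of 2.51 Å in the transition structure. The guess of 2.42 Å for C7-Br9 lay 0.09 Å too short. The potential was trained to match ωB97M-V in def2-TZVPD.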